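For the step `N[C:2](=O)[NH:3][CH2:7][O:5]O>>[NH:3]=[CH2:7].N[C:2](=O)[O:5]O`, how far does the barrier differ between two kinds of calculation on one set of geometries, and what allowance does a next step of its class call for?

C2-O5 has to form, N3-C2 and C7-O5 have to break, and C7-N3 rises to a double bond. Steps of two public data sets, computed anew, with the same pattern of forming, breaking and order-changing bonds between the same elements make up its class.

The reactant `N[C:2](=O)[NH:3][CH2:7][O:5]O` is a urea with a hydroperoxymethyl group on one of its nitrogens. C2 is the carbonyl carbon: it bears a doubly bonded oxygen, an amino group and N3. N3 carries one hydrogen and is bonded to C2 and C7. C7 is a methylene carbon between N3 and O5. O5 is the inner oxygen of the hydroperoxy group, bonded to C7 and to the oxygen of the terminal hydroxyl. The four reacting atoms are linked as a chain, C2 to N3, N3 to C7 and C7 to O5, and the new bond C2-O5 joins the two ends of that chain. At the saddle point the reacting atoms form a ring of four atoms. The amino group, the doubly bonded oxygen on C2, the hydrogens on N3 and C7 and the terminal hydroxyl stand on the same atoms on both sides of the arrow. One molecule gives two. Methanimine `[CH2:7]=[NH:3]` holds N3 and C7 with their double bond, and peroxycarbamic acid `N[C:2](=O)[O:5]O` holds the new bond C2-O5: the carbonyl carbon now bears the amino group, its doubly bonded oxygen and the peroxy oxygen O5.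

Counted from the minimum at the reactant end of the path: electronic energies, gas phase, geometries from B3LYP-D3(BJ)/def2-SVP throughout. 66.3 kcal/mol at B3LYP/def2-SVP, 65.8 kcal/mol at B3LYP-D3(BJ)/def2-SVP: this step's barrier moves by -0.5 kcal/mol between the two. The class's own record, 143 steps computed alike: a median move of -0.3 kcal/mol, eight of ten from -1.0 kcal/mol to +0.3 kcal/mol: this step lies inside that span. The class's median move, -0.3 kcal/mol, is small: what counts on a next step of this class computed alike is the allowance: the barrier at B3LYP/def2-SVP with the median added came within 0.7 kcal/mol of the barrier at B3LYP-D3(BJ)/def2-SVP in eight of ten or more of these steps. For this step the sum is 66.0 kcal/mol and the barrier at B3LYP-D3(BJ)/def2-SVP 65.8 kcal/mol: 0.2 kcal/mol apart, within the allowance; with nothing added the two barriers lie 0.5 kcal/mol apart; this step is itself among the 143 steps counted.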